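`Fc1ccccc1[C:6]#[N+:5][S-:9].C[C:7]#[C:1]Br>>C[c:7]1[s:9][n:5][c:6](-c2ccccc2F)[c:1]1Br`

`N#Cc1ccc([C:6]#[N+:5][S-:9])cc1.C[C:7]#[C:1]Br>>C[c:7]1[s:9][n:5][c:6](-c2ccc(C#N)cc2)[c:1]1Br`

Taken from left to right as drawn, the one reaction is a 1,3-dipolar cycloaddition of a nitrile sulfide to an alkyne and so is the other.

The 2-fluorophenyl member and the 4-cyanophenyl member differ in one group, the aryl group on C6: it is 2-fluorophenyl in the one and 4-cyanophenyl in the other. On the left-hand side of each reaction stand two molecules. One is the nitrile sulfide, in which C6 is triply bonded to N5 and N5 is bonded to S9, with a formal positive charge on N5 and a formal negative charge on S9. The other, the same in both members, is an alkyne with a triple bond C1-C7, bromine on C1 and a methyl group on C7. On the right-hand side stands one molecule without formal charges, built on a five-membered ring that runs C6, N5, S9, C7, C1 and back to C6.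

Two bonds form, C6-C1 and S9-C7, and these close the ring. C6-N5 and C1-C7 are triple on the left-hand side; on the right-hand side, neither is drawn as a triple bond, and both are ring bonds. The aryl group stands directly on C6 on both sides, and C6 is an atom whose bonds change. Its substituent lies further off: the fluorine is on the aryl carbon adjacent to the one bonded to C6, and the cyano group is on the aryl carbon opposite that one.

One definition serves both members: right-hand side less left-hand side, taken between the separate, relaxed molecules of the two sides; the same structures, those optimised in the gas phase, are used in both media; two reaction energies within 1.0 kcal/mol of each other are too close to call; otherwise the more negative one is named as the lower; the reaction energies compared are electronic ones, from the single level B3LYP-D3(BJ)/def2-SVP.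

The 2-fluorophenyl member's reaction energy in the gas phase amounts to -81.2 kcal/mol, the 4-cyanophenyl member's to -82.8 kcal/mol, so that the 4-cyanophenyl member lies 1.6 kcal/mol lower.

The 2-fluorophenyl member has a reaction energy of -78.8 kcal/mol in a conductor-like polarizable continuum model of acetonitrile, the 4-cyanophenyl member one of -79.9 kcal/mol, so that the 4-cyanophenyl member lies 1.1 kcal/mol lower.

Subtracting the 2-fluorophenyl member's reaction energy from the 4-cyanophenyl member's gives the energy of a formal exchange: the 4-cyanophenyl member's reaction forwards, the 2-fluorophenyl member's backwards.

As the medium changes, the 2-fluorophenyl member's reaction energy shifts by +2.4 kcal/mol, the 4-cyanophenyl member's by +2.9 kcal/mol; with its sign, the difference is -1.6 kcal/mol before and -1.1 kcal/mol after the change, 0.5 kcal/mol apart.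

Within the class (363 counted pairs from 281 reactions), the median shift of a reaction energy is 3.5 kcal/mol in size, the median change of a difference 0.4 kcal/mol; eight in ten differences change by 1.0 kcal/mol or less; for the 186 pairs that can be ranked in the gas phase, the ranking in the conductor-like model of acetonitrile is the same in 168, reversed in 6 and too close to call in 12; this pair was itself counted.

For a pair of the class that was not counted, estimate the difference in the conductor-like model of acetonitrile by the one in the gas phase; eight times out of ten the two lie within 1.0 kcal/mol; in 168 of the 186 ranked pairs the lower member stays the same; one reaction energy alone shifts by 3.5 kcal/mol in the median, at least double the 0.4 kcal/mol of a difference; the 1.0 kcal/mol reflects how the differences scatter, not how accurate the continuum model is.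

Carried over unchanged, this pair's difference would be off by 0.5 kcal/mol, within the 1.0 kcal/mol allowed; in the gas phase as in the conductor-like model of acetonitrile, the lower reaction energy belongs to the 4-cyanophenyl member.

How often such an estimate holds was counted on some computed cases of the class; for further cases it may hold less often.

The gas-phase reaction energies are better taken from ωB97M-V/def2-TZVP, which on the same geometries gives -89.9 kcal/mol for the 2-fluorophenyl member and -91.2 kcal/mol for the 4-cyanophenyl member.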